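We begin with the groups beside each moving bond, and the first drawing on the board is `C[O:4][c:2]1ccc(COc2cc3c(cc2)[C@H](CO3)CC(=O)O)[cH:3][c:7]1-[c:6]1[c:5](C)ccc[c:1]1[CH3:8]`, molecule A, where a benzene ring joins a second benzene ring at C7-C6, and the ring holding C7 also carries an ether arm that runs out to a fused oxygen ring with an acetic acid side chain. Of the four atoms beside the axis of molecule A, C2 bears a methoxy group, C3 bears a hydrogen, C5 bears a methyl group and C1 bears a methyl group. The source of both geometries and energies is OrbMol v2, which is a neural network potential. Next we draw `c1ccc(-c2[cH:11][c:15]([n:10](c(c2)=O)C)-[n:14]2[c:16]([CH3:9])cc([n:13]2)C)cc1`, molecule B, where the pyrazole nitrogen N14 is bonded to C15 of a pyridone ring, and that pyridone ring also carries a phenyl group on the carbon beside C11. Next to the axis of molecule B, C16 bears a methyl group, N13 is bare, N10 bears a methyl group and C11 bears a hydrogen. The step, each time, is the passage of two joined aromatic rings through a common plane. The last drawing is `O1[C@@H](C[n:22]2[c:18]([n:20][nH]c2=S)-[c:23]2[n:17]([CH3:19])cc[cH:21]2)c2c(C1=O)cccc2`, molecule C, where a pyrrole ring joins a triazole ring with a thione group at C23-C18, and the substituent on the triazole ring runs on to a lactone fused to a benzene ring. Around C23-C18 of molecule C, C21 bears a hydrogen, N17 bears a methyl group, N20 is bare and N22 bears a methylene carbon. These molecules differ in more than the groups next to the axis. We keep those outer groups in view and turn to the axis itself.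

How do the barriers rank when each pair of rings goes through the same kind of passage?

We start at C7-C6 and turn the ring bearing the ether arm until the edges meet. At the top C2 of molecule A faces C1 and C3 faces C5. The twist of one ring against the other of molecule A goes from about 75° at the outset to 6° at the top and to about 75° at the finish. On the board we draw a dotted line from the methoxy oxygen, O4, to the methyl hydrogen H8. Where C2 of molecule A passes C1, the nearest approach is O4···H8 at 2.30 Å. Now we turn the pyrazole ring about N14-C15. At the top C16 of molecule B faces C11 and N13 faces N10. The angle between the two ring planes of molecule B is about 70° at the outset, 7° at the top and about 65° at the finish. Our dotted line here runs from the methyl hydrogen H9 on C16 to the ring hydrogen H11 on C11. On the edge where C16 of molecule B faces C11, the closest contact at the top is H9···H11 at 1.98 Å. The potential mimics ωB97M-V/def2-TZVPD. We then turn the pyrrole ring about C23-C18. In the flat form of molecule C N17 lines up with N20, and C21 with N22. The angle between the two ring planes of molecule C reads 6° at the top, against about 50° at the outset and about 45° at the finish. This time the dotted line runs from the methyl hydrogen H19 on N17 to the bare ring nitrogen N20. On the edge where N17 of molecule C faces N20, the closest contact at the top is H19···N20 at 2.58 Å. We now open a fresh column on the board. Barriers count from the starting minimum, in gas-phase electronic energy. We write down a barrier of 33.4 kcal/mol for molecule A, and then a saddle point 11.8 kcal/mol above the start for molecule B. Beneath them goes a 4.4 kcal/mol barrier for molecule C. One starting conformer of each molecule was followed. End minus start of molecule A is 0.0 kcal/mol, too little to call one the lower. The end of molecule B lies at 0.0 kcal/mol against the start, which counts as level. Counted from the start, the final form of molecule C is 3.4 kcal/mol higher. A single way over the top was located for each molecule, and more may exist. We read down the column again and put the entries in sequence. From the lowest barrier to the highest the order is molecule C, molecule B, molecule A.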